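`[CH:6]#[N+:1][NH-:7].C1CC[C:2](=[S:5])CC1`

Start with the ring of five atoms in which the bonds change: C6, N1, N7, C2 and S5. Let's write the step on the board: `[CH:6]#[N+:1][NH-:7].C1CC[C:2](=[S:5])CC1>>C1CC[C:2]2(CC1)[NH:7][N:1]=[CH:6][S:5]2`. The step drawn here, read from left to right, is a 1,3-dipolar cycloaddition of a nitrile imine to a thiocarbonyl group. Partner A is `[CH:6]#[N+:1][NH-:7]`, which bears N1, C6 and N7, and partner B is `[S:5]=[C:2]1CCCCC1`, which bears C2 and S5.

Now read the drawing with me. In partner A, N1 carries a formal positive charge and N7 a formal negative one, and C6 and N7 each bear one hydrogen. Partner B is a six-membered carbon ring. Its carbon C2 is joined to S5 by a double bond.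

What has to happen? Two bonds form, C6-S5 and N7-C2. S5-C2 drops to a single bond. C6-N1 is drawn triple on the left and double on the right. So you have three questions to settle. Do the two new bonds come along equally, or does one run ahead? Which partner gives up charge? And what does the whole step cost?

Go to the transition state. The optimised structure has 2.64 Å for C6-S5 and 2.51 Å for N7-C2 at the transition state. The product structure has C6-S5 at 1.78 Å at the product end of the path and N7-C2 at 1.48 Å.

How far has each bond come? You need one convention for that: charges are IAO charges and bond orders are Wiberg bond orders in the IAO basis, at B3LYP-D3(BJ)/def2-SVP. C6-S5 has covered 17% of the way to its product bond order at the transition state, and N7-C2 has covered 18% of the way to its product bond order. At the transition state, N7-C2 and C6-S5 are about equally far along. And the bonds of the two partners? The same structure shows a bond order of 2.21 for C6-N1 at the transition state, a bond order of 1.67 for S5-C2 and a bond order of 1.48 for N1-N7. Where does that place the point on the path? This is an early transition state.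

Which way does charge move? Partner A has given up 0.09 e of charge at the transition state, and partner B has taken up 0.09 e of charge at the transition state.

Now for the energies. What follows is free energy (harmonic, 1 atm) at ωB97M-V/def2-TZVP on geometries from B3LYP-D3(BJ)/def2-SVP in the gas phase wherever nothing else is named, with each barrier counted from the complex of the two partners. What does it cost to bend each partner into shape? The electronic distortion energy of partner B at B3LYP-D3(BJ)/def2-SVP in the gas phase, 2.3 kcal/mol, is smaller than that of partner A, 5.2 kcal/mol. How strongly do the bent partners interact? Here the calculation finds an electronic interaction energy of -11.1 kcal/mol between the two distorted partners at the transition state at B3LYP-D3(BJ)/def2-SVP in the gas phase.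

How high is the step? It has a barrier of 7.5 kcal/mol in free energy (harmonic, 1 atm) above the complex of the two partners at ωB97M-V/def2-TZVP//B3LYP-D3(BJ)/def2-SVP in the gas phase. And where does it end? The calculation gives a -53.9 kcal/mol reaction energy in free energy (harmonic, 1 atm) between the minima at the two ends of the path at ωB97M-V/def2-TZVP//B3LYP-D3(BJ)/def2-SVP in the gas phase.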